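At the reactant end of the path, before any bond has started to change, there are two molecules. One is the nitrone `C/[CH:4]=[N+:2](/C)[O-:8]`; the other is the terminal alkyne `FC(F)(F)[C:7]#[CH:5]`. The whole step, drawn with the same labels, is `C/[CH:4]=[N+:2](/C)[O-:8].FC(F)(F)[C:7]#[CH:5]>>C[C@@H:4]1[N:2](C)[O:8][CH:5]=[C:7]1C(F)(F)F`. As drawn, from left to right, this step is a 1,3-dipolar cycloaddition of a nitrone to an alkyne.

What does the nitrone bring to the step? It brings a chain of three reacting atoms: C4, N2 and O8. C4 is joined to N2 by a double bond. N2 carries a formal positive charge and is singly bonded to O8, which carries a formal negative charge.

What does the alkyne bring? It brings two reacting atoms, C7 and C5, joined by a triple bond.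

Which groups sit at these atoms? C4 bears a methyl group and a hydrogen. N2 bears a methyl group of its own, so both ends of the double bond of the nitrone carry one. O8 bears nothing beyond its bond to N2. On the alkyne, C5 bears a hydrogen and C7 bears the trifluoromethyl group.

Which bonds are new? Two bonds form, one at each end of the chain. C4-C7 forms, joining the methyl-bearing carbon of the nitrone to the carbon of the alkyne that bears the trifluoromethyl group. O8-C5 forms, joining the oxygen to the carbon of the alkyne that bears the hydrogen.

What becomes of the bonds already present? C4-N2 drops to a single bond. C7-C5 drops to a double bond. N2-O8 is drawn as a single bond on both sides of the reaction. The product as drawn carries no formal charge.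

What stands at the far end of the path? The product is a ring of five atoms, which run C4, N2, O8, C5, C7 and back to C4. C4 now has four different partners: its hydrogen, its methyl group, N2 and C7. It is drawn as a stereocentre. N2 keeps its methyl group and sits between C4 and O8. The one double bond of the ring joins C5, with its hydrogen, to C7, with its trifluoromethyl group. The methyl group on C4 and the trifluoromethyl group on C7 stand on neighbouring ring atoms.

How far a bond has come means the share that it has made of its change in Wiberg bond order between the path's two ends; energies are electronic, at B3LYP-D3(BJ)/def2-SVP, in the gas phase, counted from the complex of the two partners. This step's barrier is 11.5 kcal/mol and its reaction energy -48.2 kcal/mol. The saddle point in numbers: C4-C7 2.29 Å (bond order 0.27) and O8-C5 2.04 Å (bond order 0.35). At the saddle point the two forming bonds have come 29% of their way on the mean; its class, 223 steps computed alike, has a median of 31%, with eight of ten from 28% to 33%: this step lies at the lower edge of that span, within a point of its end. Cut in two at their median reaction energy, -43.3 kcal/mol, these steps part so: the more downhill half has its saddle points at a median of 29%, the other half at 32%: in this class the bonds have come less far at the saddle points of the more downhill steps; this step is of the more downhill half. Three classes, computed alike and ordered by their median reaction energies, each with that median and, behind it, the median of how far the bonds have come at its saddle points: this step's class, 223 steps: -43.3 kcal/mol, 31%; a [2+2] cycloaddition of a ketene with an alkene to a cyclobutanone, 53 steps: -28.4 kcal/mol, 41%; a loss of carbon monoxide from a pyrrole-2,3-dione to an imidoylketene, 49 steps: +39.7 kcal/mol, 75%. Within 3 points of the median of this step's class: there lie eight of ten or more of its steps, and so much a next step of the class has to allow for; less far the more downhill that next step is. At the more reliable ωB97M-V/def2-TZVP the median reaction energy for the loss of carbon monoxide from a pyrrole-2,3-dione to an imidoylketene would be about +31 kcal/mol in place of +39.7 kcal/mol.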